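I start with what is drawn. The diene is `F/[CH:1]=[CH:3]/[CH:5]=[CH2:8]`. C1 bears the fluorine. C8 is a plain methylene end. Between them stand C3 and C5, each with one hydrogen. The other molecule is `C[N:6]=[O:4]`. N6 bears a methyl group and is doubly bonded to O4. Nothing else hangs on O4.

Now the product, `C[N:6]1[C@H:1](F)[CH:3]=[CH:5][CH2:8][O:4]1`. I trace the ring atom by atom: N6, C1, C3, C5, C8, O4, and back to N6. That is a six-membered ring as drawn. I commit to the bond changes. C1-N6 forms. C8-O4 forms. So two bonds form, and nothing on my list breaks outright. C1-C3 drops to a single bond. C5-C8 drops to a single bond. C3-C5 rises to a double bond. N6-O4 drops to a single bond. The nitrogen goes to the carbon that bears fluorine, the oxygen to the methylene end. C1 becomes a stereocentre.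

At the saddle point the reacting atoms form a ring of six atoms, and its shape is endo. The saddle point and the minima on both sides were optimised at B3LYP-D3(BJ)/def2-SVP. Each other level is a single point on those structures.

My questions are these. How high is the barrier at the level of the geometries? What does each other level make of it? How high a gap separates one answer from another?

I fix the convention once: energies are given in electronic energy at B3LYP-D3(BJ)/def2-SVP in the gas phase, unless something else is named, and a barrier is counted from the separated molecules.

Barriers come next, level by level. I get a barrier of 2.6 kcal/mol in electronic energy above the separated molecules at B3LYP-D3(BJ)/def2-SVP in the gas phase. The next calculation yields a barrier of 8.8 kcal/mol in electronic energy above the separated molecules at M06-2X/6-311+G(d,p)//B3LYP-D3(BJ)/def2-SVP in the gas phase. Then comes a barrier of 7.4 kcal/mol in electronic energy above the separated molecules at ωB97X-D/def2-SVP//B3LYP-D3(BJ)/def2-SVP in the gas phase. The list closes with a barrier of 11.4 kcal/mol in electronic energy above the separated molecules at ωB97X-D/def2-TZVP//B3LYP-D3(BJ)/def2-SVP in the gas phase.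

Now the reaction energies, same order. The starting value is a -40.5 kcal/mol reaction energy in electronic energy between the separate, relaxed molecules of the two sides at B3LYP-D3(BJ)/def2-SVP in the gas phase. Next stands a -42.8 kcal/mol reaction energy in electronic energy between the separate, relaxed molecules of the two sides at M06-2X/6-311+G(d,p)//B3LYP-D3(BJ)/def2-SVP in the gas phase. Then I note a -45.2 kcal/mol reaction energy in electronic energy between the separate, relaxed molecules of the two sides at ωB97X-D/def2-SVP//B3LYP-D3(BJ)/def2-SVP in the gas phase. The fourth entry is a -38.1 kcal/mol reaction energy in electronic energy between the separate, relaxed molecules of the two sides at ωB97X-D/def2-TZVP//B3LYP-D3(BJ)/def2-SVP in the gas phase.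

Only now the shifts of the barrier, same order again. Set against B3LYP-D3(BJ)/def2-SVP, M06-2X/6-311+G(d,p)//B3LYP-D3(BJ)/def2-SVP raises the barrier, counted from the separated molecules, by 6.2 kcal/mol, both in electronic energy in the gas phase. Set against B3LYP-D3(BJ)/def2-SVP, ωB97X-D/def2-SVP//B3LYP-D3(BJ)/def2-SVP raises the barrier, counted from the separated molecules, by 4.9 kcal/mol, both in electronic energy in the gas phase. Set against B3LYP-D3(BJ)/def2-SVP, ωB97X-D/def2-TZVP//B3LYP-D3(BJ)/def2-SVP raises the barrier, counted from the separated molecules, by 8.8 kcal/mol, both in electronic energy in the gas phase.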